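`[C:6]([N:4]1[CH2:3][C@@H](N(Cc2cc(C(F)(F)F)ccc2)C(=O)[CH2:1]1)CCc1ccccc1)([CH2:2]N1CCNCC1=O)=[O:5]`

On the carbon side of C6-N4 stand the carbonyl oxygen O5 and the methylene C2, which leads to the ring nitrogen of a piperazinone bearing its own lactam carbonyl and a secondary amine. On the nitrogen side stand the ring methylenes C1 and C3 of a second piperazinone, and they differ in their neighbours: C1 is bonded to a ring carbonyl carbon, while C3 is bonded to the stereocentre carrying a phenylethyl chain. Across that ring from N4, the lactam nitrogen carries a benzyl group with a trifluoromethyl group at its meta position. The whole molecule is `[C:6]([N:4]1[CH2:3][C@@H](N(Cc2cc(C(F)(F)F)ccc2)C(=O)[CH2:1]1)CCc1ccccc1)([CH2:2]N1CCNCC1=O)=[O:5]`.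

The step is a rotation about the carbon-nitrogen bond of a tertiary amide. The acyl unit, with O5 and C2, turns against the ring that holds N4, and every bond stays in place. A neural network potential named OrbMol v2 produced both geometries and energies.

The drawing leaves several matters open. Which ring methylene lies on the side of O5 at each end of the turn? How far do the torsions travel? Does C6-N4 stretch at the top, and does N4 stay in one plane or fold? What do the other bonds at C6 do meanwhile? How much energy does the passage cost, and do the two end forms lie level?

The side of O5 is held by C1 in the form it leaves and by C3 in the form it reaches. The torsion O5-C6-N4-C1 is about 0° in the form it leaves, 62° in the transition state and about 165° in the form it reaches. The torsion angle O5-C6-N4-C3 is about 180° in the form it leaves, -59° at the saddle point and about 5° in the form it reaches. These torsions describe one turn, seen from C1 and from C3. At the transition state both groups on N4 lean toward O5, one on each face of the carbonyl plane. The ring carbonyl beyond C1 and the stereocentre beyond C3 travel with their methylenes as the ring swings past O5.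

At the transition state C6-N4 is 1.44 Å; it is 1.36 Å in the form it leaves and 1.36 Å in the form it reaches. The angle sum at N4 is 360° in the form it leaves, about 330° at the transition state and 357° in the form it reaches. At the carbon end, the bonds to the two remaining partners of C6 also respond. C6-O5 runs from 1.22 Å through 1.20 Å at the saddle point to 1.22 Å. At the saddle point C6-C2 measures 1.50 Å; it is 1.53 Å in the form it leaves and 1.53 Å in the form it reaches.

OrbMol v2 imitates ωB97M-V/def2-TZVPD. The energies that follow belong to the same path as these geometries. Barriers start from the starting minimum, in gas-phase electronic energy. The turn passes through a saddle point 16.9 kcal/mol above the start. The path began from a single starting conformer. Counted from the start, the final form is 3.8 kcal/mol higher. The same saddle point sets 13.1 kcal/mol for the reverse step. Just one of the two paths over the top was calculated.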